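`COC[C:7](COC)=[C:5]=O.[CH:6]#[CH:3]>>COC[C:7]1(COC)[C:5](=O)[CH:6]=[CH:3]1`

`O=[C:5]=[C:7](Br)Br.[CH:6]#[CH:3]>>O=[C:5]1[C:7](Br)(Br)[CH:3]=[CH:6]1`

The two reactions drawn here belong to one class: read from left to right, each is a [2+2] cycloaddition of a ketene with an alkyne to a cyclobutenone.

The methoxymethyl member and the bromo member share their alkyne partner, acetylene, with its C6-C3 triple bond and one hydrogen on each of those carbons. They also share the ketene core: C5 carries the oxygen and is doubly bonded to C7. Same bond changes in both, so I only need to note them once. C7-C3 forms and C5-C6 forms. C7-C5 drops to a single bond, C6-C3 goes from triple to double, and no bond breaks as drawn.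

The one change sits on C7. In the methoxymethyl member, C7 carries two methoxymethyl groups, which makes the ketene bis(methoxymethyl)ketene. In the bromo member, C7 carries two bromine atoms, which makes it dibromoketene. So the varied group stands directly on a reacting atom, one that gains a bond, and C5 is its neighbour.

Each product is a cyclobutenone: a four-membered ring with a ketone and one ring double bond. In that ring, C5 is the carbonyl carbon, C6-C3 is the double bond, and C7 is the saturated carbon holding the varied pair.

The zero of both barriers is the separated molecules; no lower barrier is named where the two lie within 1.0 kcal/mol; the level B3LYP-D3(BJ)/def2-SVP and the gas phase apply to every barrier here; the geometries come from B3LYP-D3(BJ)/def2-SVP for both kinds of energy, the harmonic frequencies from the same level; a zero-point-corrected energy holds the electronic energy and the zero-point energy of the harmonic vibrations.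

In electronic energy the calculation gives 27.9 kcal/mol for the methoxymethyl member and 18.9 kcal/mol for the bromo member: the bromo member has the lower barrier, by 9.0 kcal/mol.

The methoxymethyl member's barrier stands at 28.4 kcal/mol and the bromo member's at 18.9 kcal/mol in the zero-point-corrected energy: the two lie 9.5 kcal/mol apart, and the bromo member has the lower barrier.

The methoxymethyl member's barrier moves by +0.5 kcal/mol from electronic energy to the zero-point-corrected energy, the bromo member's by 0.0 kcal/mol; with its sign, as the bromo member's barrier less the methoxymethyl member's, the gap reads -9.0 kcal/mol and then -9.5 kcal/mol: a move of 0.5 kcal/mol.

For the 60 pairs counted in this class, which 53 reactions make up, barriers move by 0.4 kcal/mol in the median, gaps by 0.2 kcal/mol, each taken without its sign; in eight of ten pairs the gap moves by 0.4 kcal/mol at most; the order that is called in electronic energy, in 50 pairs, stands in the zero-point-corrected energy in 47, is turned round in none and is too close to call in 3; this pair is one of those counted.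

Where a further pair of the class comes in, the gap in the zero-point-corrected energy is usually found within 0.4 kcal/mol of the gap in electronic energy; against a gap's 0.2 kcal/mol, a barrier's own median move is 0.4 kcal/mol: twice as much or more; these numbers leave aside how near the harmonic treatment comes to the truth.

The gap of this pair moves by 0.5 kcal/mol, which lies beyond the 0.4 kcal/mol that covers eight cases of ten; and the order stands: the lower barrier is the bromo member's in electronic energy and in the zero-point-corrected energy.

How often such an estimate holds was counted on some computed cases of the class; for further cases it may hold less often.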